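In `C[C:8]1=[CH:3][CH:6]=[CH:7]C1.FC(F)[CH:2]=[O:9]>>C[C@:8]12C[C@H:7]([CH:6]=[CH:3]1)[O:9][C@@H:2]2C(F)F`, two bonds have to be made, C8-C2 and C7-O9. The remaining changes are changes of order: C8-C3 drops to a single bond, C6-C7 drops to a single bond, C3-C6 rises to a double bond, and C2-O9 drops to a single bond. C8 carries the methyl group, and C2 carries the difluoromethyl group. The five-membered ring of the diene stays in the drawn product, where C8 and C7 are now also linked through C2 and O9. The step drawn here, read from left to right, is a hetero-Diels-Alder reaction of a diene with a heterodienophile.

The saddle point of this step and the minima on both sides of it were optimised at B3LYP-D3(BJ)/def2-SVP in gas phase. At that saddle point the reacting atoms form a ring of six atoms, and the transition state is endo, with the difluoromethyl group as the reference group. Every other level named below is a single point on those structures. How high is the barrier at this one saddle point? How far does that number differ from one level to the next? And what does the reaction energy read at each level?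

Unless something else is named, an energy here is an electronic energy at B3LYP-D3(BJ)/def2-SVP in the gas phase and a barrier is counted from the separated molecules. The shifts come before the barriers themselves, beginning with the dispersion term. At B3LYP-D3(BJ)/def2-SVP, in electronic energy, the D3(BJ) dispersion term lowers the barrier, counted from the separated molecules, by 7.9 kcal/mol. Next, with a change of basis set, going from B3LYP-D3(BJ)/def2-SVP to B3LYP-D3(BJ)/def2-TZVP//B3LYP-D3(BJ)/def2-SVP, in electronic energy in the gas phase, raises the barrier, counted from the separated molecules, by 4.8 kcal/mol. Then, with a change of functional, going from B3LYP-D3(BJ)/def2-SVP to PBE0-D3(BJ)/def2-SVP//B3LYP-D3(BJ)/def2-SVP, in electronic energy in the gas phase, lowers the barrier, counted from the separated molecules, by 2.9 kcal/mol. With a further change of functional, going from B3LYP-D3(BJ)/def2-SVP to ωB97X-D/def2-SVP//B3LYP-D3(BJ)/def2-SVP, in electronic energy in the gas phase, raises the barrier, counted from the separated molecules, by 2.7 kcal/mol. Last, with the basis set changed as well, going from B3LYP-D3(BJ)/def2-SVP to ωB97X-D/def2-TZVP//B3LYP-D3(BJ)/def2-SVP, in electronic energy in the gas phase, raises the barrier, counted from the separated molecules, by 7.1 kcal/mol.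

What do the barriers themselves come to? Level after level on the same structures (the saddle point and the minima on both sides, from B3LYP-D3(BJ)/def2-SVP), the barrier in electronic energy above the separated molecules in the gas phase reads 8.5 kcal/mol at B3LYP-D3(BJ)/def2-SVP, 16.4 kcal/mol at B3LYP/def2-SVP, 13.3 kcal/mol at B3LYP-D3(BJ)/def2-TZVP, 5.6 kcal/mol at PBE0-D3(BJ)/def2-SVP, 11.2 kcal/mol at ωB97X-D/def2-SVP and 15.6 kcal/mol at ωB97X-D/def2-TZVP.

The reaction energies take the same order of levels. The series opens with a -16.9 kcal/mol reaction energy between the separate, relaxed molecules of the two sides, in electronic energy at B3LYP-D3(BJ)/def2-SVP in the gas phase. Next stands a -9.3 kcal/mol reaction energy between the separate, relaxed molecules of the two sides, in electronic energy at B3LYP/def2-SVP//B3LYP-D3(BJ)/def2-SVP in the gas phase. The change of basis set brings a -9.4 kcal/mol reaction energy between the separate, relaxed molecules of the two sides, in electronic energy at B3LYP-D3(BJ)/def2-TZVP//B3LYP-D3(BJ)/def2-SVP in the gas phase. With the change of functional comes a -25.2 kcal/mol reaction energy between the separate, relaxed molecules of the two sides, in electronic energy at PBE0-D3(BJ)/def2-SVP//B3LYP-D3(BJ)/def2-SVP in the gas phase. The further change of functional brings a -21.7 kcal/mol reaction energy between the separate, relaxed molecules of the two sides, in electronic energy at ωB97X-D/def2-SVP//B3LYP-D3(BJ)/def2-SVP in the gas phase. The series closes on a -15.1 kcal/mol reaction energy between the separate, relaxed molecules of the two sides, in electronic energy at ωB97X-D/def2-TZVP//B3LYP-D3(BJ)/def2-SVP in the gas phase.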